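Exam question: trace the reaction `O=[S:4](c1ccoc1)c1ccoc1.C[C:6](=[O:3])[O:7][OH:1]>>O=[S:4](c1ccoc1)(c1ccoc1)=[O:1].C[C:6]([OH:3])=[O:7]` along its path from the reactant end to the product end.

Answer: two bonds form, S4-O1 and H1-O3, and two break, O1-H1 and O1-O7. As drawn, from left to right, this step is an oxidation of a sulfoxide to a sulfone by a peracid. The sulfoxide `O=[S:4](c1ccoc1)c1ccoc1` carries two five-membered rings, each with one ring oxygen. The sulfur S4 is bonded to a carbon of each ring on both sides of the arrow, and it bears one oxygen on the left and two on the right. The peracid `C[C:6](=[O:3])[O:7][OH:1]` holds the chain C6, O7, O1, H1, with O3 as the carbonyl oxygen on C6. C6 also carries the methyl group on both sides. The atom O1 passes from O7 to S4, and H1 passes from O1 to O3. In the acid on the right, C6-O3 drops to a single bond and O7-C6 rises to a double bond.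

What stays open is the place of the transition state, its height and the order of the bond changes. Two conventions apply from here on. Unless something else is named, an energy here is an electronic energy at B3LYP-D3(BJ)/def2-SVP in the gas phase, and a barrier is counted from the complex of the two partners. Bond orders are Wiberg bond orders in the IAO basis and charges are IAO charges.

The atom to watch is O1, the one atom shared by both bonds that break and the atom that S4 has to bond. In the calculation, 24% into the stretch of the path in which the bonds change, the electronic energy at B3LYP-D3(BJ)/def2-SVP in the gas phase stands at 12.4 kcal/mol above the complex of the two partners; S4-O1 is 2.21 Å long (bond order 0.22), H1-O3 is 1.70 Å long (0.12), O1-H1 is 1.00 Å long (0.73), O1-O7 is 1.66 Å long (0.68).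

Where does the transition state lie? The transition state comes at 36% of the stretch of the path in which the bonds change. How high does it stand? The calculation gives a barrier of 13.4 kcal/mol in electronic energy above the complex of the two partners at B3LYP-D3(BJ)/def2-SVP in the gas phase. Beside it stands a barrier of 22.7 kcal/mol in electronic energy above the complex of the two partners at ωB97M-V/def2-TZVP//B3LYP-D3(BJ)/def2-SVP in the gas phase.

How far have the four bonds come there, counted in bond order? The four forming and breaking bonds have made 23% of their change in bond order at the transition state, on average: by that measure (under 40% early, over 60% late) it is early; where it lies on the way, in per cent of the stretch, is another measure. And which of S4-O1 and O1-O7 has come further at that point? O1-O7 is further along than S4-O1 at the transition state.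

Do the bonds change together or one after the other? Along the path O1-O7 changes before S4-O1, and along the path S4-O1 changes before H1-O3. In the calculation, along the path H1-O3 and O1-H1 change together. The path runs in one stage.

The atom to look at next is H1, bonded to O1 on the left and to O3 on the right. Then, 98% into the stretch of the path in which the bonds change, the electronic energy at B3LYP-D3(BJ)/def2-SVP in the gas phase stands at 29.8 kcal/mol below the complex of the two partners; S4-O1 is 1.62 Å long (bond order 0.98), H1-O3 is 1.03 Å long (0.68), O1-H1 is 1.59 Å long (0.17), O1-O7 is 2.30 Å long (0.03). At 98% of that stretch the path is not yet at its end: the energy there lies 33.4 kcal/mol above the minimum at the product end of the path. The calculation arrives at a -63.2 kcal/mol reaction energy in electronic energy between the minima at the two ends of the path at B3LYP-D3(BJ)/def2-SVP in the gas phase. The def2-SVP basis is too small for the bonds of oxidised sulfur. With the geometries unchanged, a better level, ωB97M-V/def2-TZVP, gives this step a reaction energy of -77.7 kcal/mol.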